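Student: What happens in this step, and how far does its barrier depend on the calculation behind it?

Tutor: Look first at what sits on the reacting atoms in `CC(C)(C)/[CH:7]=[CH:9]/[CH2:5][N:1]=[N+:8]=[N-:3]>>CC(C)(C)[C@@H:7]([CH:9]=[CH2:5])[N:3]=[N+:8]=[N-:1]`. C7 carries a tert-butyl group and one hydrogen, and it is joined by a double bond to C9, which carries one hydrogen. That double bond is drawn trans, with the tert-butyl group at one end and C5 at the other. C5 is a methylene carbon standing between C9 and N1. N1 opens the azide group, a chain of three nitrogens in the order N1, N8, N3, with the formal positive charge on the central N8 and the formal negative charge on the terminal N3. The step drawn here, read from left to right, is a [3,3]-sigmatropic shift of an allylic azide (Winstein rearrangement).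

The labelled atoms make one open chain of six: C7, C9, C5, N1, N8, N3. Its two ends, C7 and N3, are the atoms that become bonded, and the N3-C7 bond forms. In the middle of the chain, the N1-C5 bond breaks. Between the carbons, C5-C9 rises to a double bond and C9-C7 drops to a single bond. The product has a vinyl group on C7, ending in a terminal methylene at C5. The azide group is now attached through N3, and N1 is its free end, bearing the formal negative charge. C7 now bears four different groups: the tert-butyl group, hydrogen, the azide group and the vinyl group. It is a stereocentre, drawn with one configuration.

Gas phase, electronic energies, barriers from the reactant at its lowest located minimum; the geometries come from B3LYP-D3(BJ)/def2-SVP. At B3LYP-D3(BJ)/def2-SVP this step's barrier is 23.5 kcal/mol, at B3LYP-D3(BJ)/def2-TZVP 22.0 kcal/mol: a move by -1.5 kcal/mol. Its class, 46 steps computed alike, has a median of -2.2 kcal/mol for that change, with eight of ten from -2.6 kcal/mol to -1.6 kcal/mol: this step lies over the upper end of that span. A next step of this class computed alike: its barrier at B3LYP-D3(BJ)/def2-SVP plus the class's median, give or take 0.6 kcal/mol, is what to expect at B3LYP-D3(BJ)/def2-TZVP: it held in eight of ten or more of these steps. For this step the sum did not come within the allowance: 21.3 kcal/mol, 0.7 kcal/mol from its barrier at B3LYP-D3(BJ)/def2-TZVP; with nothing added the two barriers lie 1.5 kcal/mol apart; this step is one of the 46 steps counted.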